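How high is the barrier of this step, and what can I carry from it to a further reaction of its class?

Begin with what sits at the reacting atoms in the step as drawn: `O=[c:9]1[o:5][n:7][c:6]([CH2:3]c2ccc(-c3ccc(Br)cc3)cc2)[o:2]1>>O=[C:9]=[O:5].Brc1ccc(-c2ccc([CH2:3][N:7]=[C:6]=[O:2])cc2)cc1`.

The step drawn here, read from left to right, is a loss of carbon dioxide from a dioxazolone to an isocyanate (the Lossen type).

The reactant is built around a ring of five atoms: C9, O5, N7, C6 and O2, in that order, with O2 closing back onto C9. C9 is a carbonyl carbon: besides the two ring oxygens, O5 and O2, it bears one oxygen outside the ring. O5 stands between C9 and N7, so the ring holds one bond from oxygen to nitrogen, N7-O5. N7 bears no hydrogen and no substituent; its two neighbours are O5 and C6. C6 lies between N7 and O2 and is the one ring atom with a substituent, the methylene carbon C3. C3 bears two hydrogens and a benzene ring. That benzene ring holds a second benzene ring at its para position, and the second ring has a bromine para to the link between the two rings. None of the bonds that change lies in this biaryl part.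

Now the bonds. N7-O5 breaks, and C9-O2 breaks in the same step, so the ring is parted into two pieces: C9 with O5 and the outer oxygen, and N7 with C6 and O2. C3-C6 breaks as well, which parts the methylene carbon from the ring carbon that held it. One new bond forms, C3-N7. O5-C9 rises to a double bond, and C6-O2 rises to a double bond.

The products are carbon dioxide, built on C9, and an isocyanate in which C3 bears N7 where it once bore C6, and C6 stands in an open chain between N7 and O2.

Both barriers count from the reactant at its lowest located minimum, at B3LYP-D3(BJ)/def2-SVP, with geometries and harmonic frequencies of that level, as an ideal gas at 298.15 K and 1 atm; in this class one molecule passes through the saddle point.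

From electronic to Gibbs free energy a barrier adds three changes: zero-point energy, thermal enthalpy, and entropy times minus the temperature.

This reaction's barrier: 37.1 kcal/mol in electronic energy, 33.8 kcal/mol in free energy; the correction is -3.3 kcal/mol.

The entropy term alone comes to -0.7 kcal/mol: a single molecule keeps its translation and nearly all its rotation on the way to the saddle point.

In the 233 reactions counted for this class the median correction is -4.2 kcal/mol, four in five from -4.8 kcal/mol to -3.7 kcal/mol; here it lies over that range.

For a further reaction of the class: its electronic barrier less 4.2 kcal/mol, margin 0.6 kcal/mol: enough in at least four of five counted reactions.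

37.1 kcal/mol less 4.2 kcal/mol leaves 32.9 kcal/mol; computed: 33.8 kcal/mol; the gap, 0.9 kcal/mol, lies outside the margin.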